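`c1cc([C:7]([CH:3]=[C:1]=[O:5])=[O:6])ccn1.FC(F)(F)[CH:4]=[O:2]`

On one partner, C7 bears a pyridine ring, attached through the ring carbon opposite the ring nitrogen, and a carbonyl oxygen, O6. Next to C7 stands C3, which carries one hydrogen and is doubly bonded to C1, and C1 in turn is doubly bonded to O5, the ketene end of the molecule. On the other partner, C4 bears one hydrogen and a trifluoromethyl group and is doubly bonded to O2, an aldehyde group. The reaction as drawn is `c1cc([C:7]([CH:3]=[C:1]=[O:5])=[O:6])ccn1.FC(F)(F)[CH:4]=[O:2]>>FC(F)(F)[C@H:4]1[O:6][C:7](c2ccncc2)=[CH:3][C:1](=[O:5])[O:2]1`. The first partner offers a chain of four atoms, O6, C7, C3 and C1, and the second offers a unit of two atoms, C4 and O2. Joining the ends of the chain to that unit closes a ring of six atoms in the product. The drawn connections give the pairing: O6-C4 forms, and C1-O2 forms. These are the two new bonds, and no bond breaks outright. C4 then carries two oxygen atoms, its hydrogen and the trifluoromethyl group, which makes it a stereocentre in the product. C1 now holds three neighbours, C3, O5 and O2, and remains a carbonyl carbon. Within the chain the double bonds are redrawn: O6-C7 drops to a single bond, C3-C1 drops to a single bond, and C7-C3 rises to a double bond. C4-O2 also drops to a single bond. No hydrogen moves, and the pyridine ring stays on C7 as a substituent of the new double bond. How high is the barrier for this step? No structure was relaxed in a solvent: each number there rests on single points at the gas-phase geometries and is set against the gas phase; energies are electronic, at B3LYP-D3(BJ)/def2-SVP, the barrier counted from the complex of the two partners; 0.5 kcal/mol or less counts as about the same. For the union of the two partners, the calculation gives a barrier of 3.9 kcal/mol in the gas phase. The conductor-like model raises the barrier by 1.3 kcal/mol in acetonitrile and raises it by 0.7 kcal/mol in toluene. SMD raises the barrier by 1.0 kcal/mol in acetonitrile and raises it by 0.4 kcal/mol in toluene: the second counts as about the same as in the gas phase. For each solvent the two continuum models, the conductor-like one and SMD, give barriers within 0.5 kcal/mol of each other. Charges are IAO charges. The labelled atoms are O6 and C7 of the carbonyl group, C3, C1 and O5 of the ketene unit, and C4 and O2 of the aldehyde group; at them O6-C4 and C1-O2 form, O6-C7, C3-C1 and C4-O2 each drops to a single bond, and C7-C3 rises to a double bond. Signs aside, the labelled atoms bear about as much charge at the transition state as at the reactant end of the path. Of every 100 steps computed alike whose labelled atoms bear about as much charge, signs aside, at the transition state, acetonitrile in the conductor-like model lowers the barrier in 46, leaves it about the same in 36 and raises it in 18: this step is one of the 18 with the higher barrier; in SMD acetonitrile raises this step's barrier.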